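The bonds to be made and broken are read from the labelled reaction `O=[C:5]=[CH:2]F.FC(F)(F)c1cccc([CH:3]=[O:9])c1>>O=[C:5]1[C@H:2](F)[C@H:3](c2cccc(C(F)(F)F)c2)[O:9]1`. As drawn, from left to right, this step is a [2+2] cycloaddition of a ketene with a carbonyl compound to a beta-lactone. New on the product side are two bonds, C2-C3 and C5-O9. C2-C5 drops to a single bond, and C3-O9 drops to a single bond. The molecule on the left, `O=[C:5]=[CH:2]F`, is fluoroketene. Its C5 is the central carbon of the cumulated double bonds, and its C2 is the terminal carbon, which bears the fluorine atom and one hydrogen atom. The molecule on the right, `FC(F)(F)c1cccc([CH:3]=[O:9])c1`, is an aromatic aldehyde. C3 is its formyl carbon, bearing one hydrogen atom and a benzene ring, and O9 is the formyl oxygen. A trifluoromethyl group stands on that benzene ring, meta to the formyl group. The product side holds one molecule, `O=[C:5]1[O:9][C@@H:3](c2cccc(C(F)(F)F)c2)[C@H:2]1F`, a beta-lactone with a four-membered ring. In this ring, C2-C3 links the terminal carbon of the ketene to the formyl carbon of the aldehyde, and C5-O9 links the central carbon of the ketene to the formyl oxygen. C5 is now the lactone carbonyl carbon, and O9 is the ring oxygen. The fluorine atom stands on C2 and the aryl group on C3, next to each other on the ring. C2 and C3 are both stereocentres, and the product is drawn with a defined configuration at each. The class is one in which two molecules become one; the two reaction energies told here are taken between the separate, relaxed molecules of the two sides, as the product side's energy less the reactant side's; a single level serves throughout, B3LYP-D3(BJ)/def2-SVP in the gas phase, for geometries and harmonic frequencies too; each species counts as an ideal gas at 1 atm, 298.15 K. This step has an electronic reaction energy of -39.7 kcal/mol; in free energy it stands at -22.7 kcal/mol: a correction of +17.0 kcal/mol. The entropy term alone comes to +13.6 kcal/mol: the product is one molecule where two moved and turned freely, and that motion is now vibration; beside the entropy term stands +3.4 kcal/mol of zero-point energy and thermal enthalpy. Over all 22,021 computed steps in which two molecules become one, whatever their class, none larger than 28 non-hydrogen atoms, the median correction is +18.1 kcal/mol, four in five from +16.1 kcal/mol to +19.7 kcal/mol; for a similar step of a class not counted here: add 18.1 kcal/mol to its electronic reaction energy; margin 2.0 kcal/mol. The margin is too narrow for some kinds of joining, though, whose correction is only about 15 kcal/mol. Set apart as this class, 383 counted steps show a median correction of +18.2 kcal/mol, with +17.1 kcal/mol to +19.0 kcal/mol for four in five; the step told here stands under that range. With the class known, add 18.2 kcal/mol to a further step's electronic reaction energy to get the one in free energy, with a margin of 1.1 kcal/mol, as far as that range reaches from the median; such a margin covers the correction alone and says nothing of how accurate either reaction energy is. On this step, by the count of molecules alone, -39.7 kcal/mol plus 18.1 kcal/mol gives -21.6 kcal/mol, 1.1 kcal/mol from the computed -22.7 kcal/mol: inside the count's margin of 2.0 kcal/mol. With the class known, -39.7 kcal/mol plus 18.2 kcal/mol comes to -21.5 kcal/mol, which leaves 1.2 kcal/mol to the computed -22.7 kcal/mol, outside the class's margin of 1.1 kcal/mol; here the coarser rule comes nearer.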